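A: The forecaster thought of a methyl transfer inside one molecule on seeing `N/[N:8]=[C:4](\[O-])[N+:6](N)(N)[CH3:1]` and `N[N:8]([C:4](=O)[N:6](N)N)[CH3:1]`. As drawn, C1 sits on N6, the nitrogen with the formal positive charge, and ends on N8, with C4 between the two nitrogens.

B: So C1-N6 breaks and C1-N8 forms, and the reacting atoms C1, N6, C4 and N8 make a ring of four atoms. What did the forecaster make of the groups?

A: The forecaster reasoned that N6 should let the methyl go willingly, like an ammonium nitrogen. It reasoned that the oxyanion on C4 would push electron density toward N8 and make it nucleophilic. Both effects were expected to ease the shift relative to a neutral alkyl migration.

B: And what did it set against that?

A: The forecaster pictured a flattened methyl that would have to bridge the gap between the two nitrogens. It reasoned that such a four-centre geometry should be costly, and that the favourable electronics would make up for only part of the cost. That balance was the way the forecaster arrived at its expected barrier.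

B: What about the bond lengths and the position of the saddle point?

A: The forecaster pictured both partial bonds as comparably stretched. It reasoned that the release of energy on going to the neutral product would pull the saddle point toward the reactant side, so that C1-N6 should be the shorter of the two. The position it guessed was central.

B: Then to the optimised structures. Where does the breaking bond start?

A: The optimised reactant has C1-N6 at 1.48 Å at the reactant end of the path. At the saddle point the calculation finds C1-N6 at 2.06 Å at the transition state. The forecast of 2.02 Å for C1-N6 was 0.04 Å too short, which counts as a hit.

B: And the new bond to N8?

A: The same geometry shows C1-N8 at 2.24 Å. For that distance, the forecast of 2.12 Å for C1-N8 was 0.12 Å too short, which counts as a hit. At the other end of the path stands C1-N8 at 1.45 Å at the product end of the path.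

B: Is this a proper saddle point for the methyl motion?

A: It carries a single imaginary frequency of 517i cm-1. Within that mode, C1-N6 makes up 56% of the stretching of the two forming and breaking bonds in the imaginary mode.

B: Lengths alone say little on how far the bonding has changed. What is the measure?

A: A word on the quantities: the bond orders are of Wiberg's kind, in the IAO basis and the charges are IAO charges, at B3LYP-D3(BJ)/def2-SVP. The methyl carbon is held by a C1-N6 bond order of 0.43 at the transition state and a C1-N8 bond order of 0.33. In terms of progress, C1-N6 has covered 55% of the way to its product bond order, and C1-N8 has covered 32% of the way to its product bond order.

B: And the average of the two?

A: The two forming and breaking bonds have made 44% of their change in bond order on average. On the question of position, the blind forecast that the transition state would be central holds: the transition state is central.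

B: Do the charges move with the methyl?

A: The computed charge is 0.19 e on N6 at the reactant end of the path and then 0.05 e on N6 at the transition state. The receiving nitrogen carries -0.36 e on N8 at the reactant end of the path and then -0.29 e on N8 at the transition state.

B: Now the energies. What is the convention?

A: Here it is: unless something else is named, an energy here is an electronic energy at ωB97M-V/def2-TZVP on geometries from B3LYP-D3(BJ)/def2-SVP in the gas phase, and a barrier is counted from the minimum at the reactant end of the path. The two minima are linked by a -24.1 kcal/mol reaction energy in electronic energy between the minima at the two ends of the path at ωB97M-V/def2-TZVP//B3LYP-D3(BJ)/def2-SVP in the gas phase.

B: How high is the climb to the four-membered saddle point?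

A: The computed path has a barrier in electronic energy above the minimum at the reactant end of the path at ωB97M-V/def2-TZVP//B3LYP-D3(BJ)/def2-SVP in the gas phase that comes to 58.0 kcal/mol. The blind forecast of 32.0 kcal/mol for the barrier in electronic energy above the minimum at the reactant end of the path at ωB97M-V/def2-TZVP//B3LYP-D3(BJ)/def2-SVP in the gas phase was 26.0 kcal/mol too low.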